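`CC/[N:3]=[C:4](C)/[CH:7]=[C:1](/C)[O:2][C:8](C)=O>>CC[N:3](/[C:4](C)=[CH:7]\[C:1](C)=[O:2])[C:8](C)=O` is the ethyl member, and `C[C:8](=O)[O:2]/[C:1](C)=[CH:7]\[C:4](C)=[N:3]\C1CC1>>C[C:8](=O)[N:3](C1CC1)/[C:4](C)=[CH:7]\[C:1](C)=[O:2]` is the cyclopropyl member. One class holds both reactions shown: taken from left to right as drawn, either one is a 1,5-shift of an acyl group from oxygen to nitrogen.

One group separates the two structures: the substituent on N3 is an ethyl group in the ethyl member and a three-membered cyclopropyl ring, joined through one ring carbon, in the cyclopropyl member. The left-hand side of each reaction is an open chain in which N3 is double-bonded to C4, C4 is singly bonded to C7, C7 is double-bonded to C1, and C1 carries O2, which bears an acetyl group through its carbonyl carbon C8. The right-hand side of each reaction is an open chain in which the acetyl group stands on N3 and O2 is a ketone oxygen on C1. In both reactions, N3-C8 is a new bond on the right-hand side, and O2-C8 is lost. Within the chain, C4-C7 rises to a double bond, C1-O2 rises to a double bond, N3-C4 drops to a single bond and C7-C1 drops to a single bond. The changed group stands directly on N3, an atom whose bonds change, on both sides: on the left-hand side its partner on N3 is C4, and on the right-hand side its partners on N3 are C4 and C8.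

The reaction energies compared are electronic ones, from the single level B3LYP-D3(BJ)/def2-SVP; a difference of 1.0 kcal/mol or less is too close to call; above that, the lower reaction energy is the more negative or less positive one; the same structures, those optimised in the gas phase, are used in both media; either member's reaction energy is a difference between the reactant and the product, each at its lowest located minimum: right-hand side less left-hand side. For the reaction energy in the gas phase the calculation returns -11.5 kcal/mol for the ethyl member and -9.6 kcal/mol for the cyclopropyl member; the ethyl member's reaction energy is the lower of the two, by 1.9 kcal/mol. The ethyl member has a reaction energy of -14.0 kcal/mol in a conductor-like polarizable continuum model of acetonitrile, the cyclopropyl member one of -10.3 kcal/mol: the ethyl member is lower in reaction energy by 3.7 kcal/mol. The difference, the cyclopropyl member's reaction energy less the ethyl member's, is itself a reaction energy: that of a formal exchange, the cyclopropyl member's reaction run forwards and the ethyl member's run backwards. The shifts from the gas phase to the conductor-like model of acetonitrile are -2.5 kcal/mol (the ethyl member) and -0.7 kcal/mol (the cyclopropyl member); the difference reads +1.9 kcal/mol in the gas phase and +3.7 kcal/mol in the conductor-like model of acetonitrile and so changes by 1.8 kcal/mol. For 168 pairs from 147 reactions of the class, the median shift of a reaction energy is 2.0 kcal/mol in size, the median change of a difference 1.1 kcal/mol; eight in ten differences change by 2.2 kcal/mol or less; for the 107 pairs that can be ranked in the gas phase, the ranking in the conductor-like model of acetonitrile is the same in 82, reversed in 2 and too close to call in 23; this pair was itself counted. On a further pair from this class, the difference in the gas phase serves as the estimate in the conductor-like model of acetonitrile, to within 2.2 kcal/mol eight times out of ten; in 82 of the 107 ranked pairs the lower member stays the same; single reaction energies are shifted more, but less than twice as much: 2.0 kcal/mol against 1.1 kcal/mol in the median; the accuracy of the continuum model is not what these counts test. In this pair the difference changes by 1.8 kcal/mol, within the rule's 2.2 kcal/mol; and the ethyl member keeps the lower reaction energy from the gas phase to the conductor-like model of acetonitrile.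

How often such an estimate holds was counted on some computed cases of the class; for further cases it may hold less often.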